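Let us start with what stands on the board. The diene is `C[C:7](=[CH2:1])/[CH:5]=[CH:4]/Cl`: C1 is a bare methylene end, C7 next to it bears a methyl group, C5 bears only hydrogen, and C4 at the other end bears the chlorine. The partner is `N#C[C:6]#[CH:3]`, an alkyne in which C6 bears the cyano group and C3 bears a hydrogen.

Both ends of the diene must bond to the two alkyne carbons, and there are two ways of pairing them. On path 1, C1-C3 forms and C4-C6 forms, which gives `C[C:7]1=[CH:5][C@H:4](Cl)[C:6](C#N)=[CH:3][CH2:1]1`, where the cyano-bearing carbon is bonded to the chlorine-bearing carbon. On path 2, C1-C6 forms and C4-C3 forms, which gives `C[C:7]1=[CH:5][C@H:4](Cl)[CH:3]=[C:6](C#N)[CH2:1]1`, where the cyano-bearing carbon is bonded to the methylene carbon. In either product C7-C5 rises to a double bond, C1-C7 and C5-C4 each drop to a single bond, and the former triple bond of the alkyne is drawn as a double bond. In both paths the reacting atoms form a ring of six atoms at the transition state.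

What would one say from the structures alone? The forecaster reasoned that the cyano group polarizes the alkyne, and that C3 should be its more electrophilic carbon. The forecaster argued that the chlorine on C4 donates through conjugation toward the remote end C1. It thought that the methyl group on C7 pushes the same way, so C1 should be the most nucleophilic carbon of the diene. Joining C1 to C3 was expected to be the matched pairing, while joining C1 to C6 was expected to be mismatched. The forecaster judged that the closeness of the cyano group and the chlorine on path 1 would weigh against this only weakly. The forecaster expected that path 1 would have the lower barrier.

A word on conventions for us all: what follows is electronic energy at ωB97M-V/def2-TZVP on geometries from B3LYP-D3(BJ)/def2-SVP in the gas phase wherever nothing else is named, with each barrier counted from the separated molecules. On the two barriers, the blind forecast that path 1 would have the lower barrier does not hold: the barrier in electronic energy above the separated molecules at ωB97M-V/def2-TZVP//B3LYP-D3(BJ)/def2-SVP in the gas phase on path 1, 20.5 kcal/mol, and that on path 2, 19.9 kcal/mol, are about the same.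

Now we walk each path to its saddle point, beginning with geometry. On path 1 the optimised structure shows lengths of 2.05 Å for C1-C3 and 2.68 Å for C4-C6 at the transition state of path 1. On path 2 we find lengths of 2.40 Å for C1-C6 and 2.16 Å for C4-C3 at the transition state of path 2.

Distances are one measure, and bond orders are the other; by bond order is meant the Wiberg bond order in the IAO basis, at B3LYP-D3(BJ)/def2-SVP. For path 1, C1-C3 is further along than C4-C6 at the transition state of path 1, and this saddle point has a synchronicity of 0.53 at the transition state of path 1. Path 2 shows a synchronicity of 0.83 at the transition state of path 2. Set side by side, the synchronicity at the transition state of path 1, 0.53, is smaller than that at the transition state of path 2, 0.83.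

How far along are the new bonds overall? In the calculation, the mean share of their change in bond order that the two forming bonds have made at the transition state of path 1, 28%, and that at the transition state of path 2, 28%, are about the same. As for the position on the reaction coordinate, the transition state is early in both paths.

What about the product side? Computed from the relaxed molecules, the reaction energy in electronic energy between the separate, relaxed molecules of the two sides at ωB97M-V/def2-TZVP//B3LYP-D3(BJ)/def2-SVP in the gas phase on path 1, -67.7 kcal/mol, and that on path 2, -68.3 kcal/mol, are about the same.

The geometries come with energies of their own, and there the barrier in electronic energy above the separated molecules at B3LYP-D3(BJ)/def2-SVP in the gas phase on path 2, 14.1 kcal/mol, is higher than that on path 1, 12.4 kcal/mol.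

We return to the fork itself with the energies of our convention: the barrier in electronic energy above the separated molecules at ωB97M-V/def2-TZVP//B3LYP-D3(BJ)/def2-SVP in the gas phase of path 2 and that of path 1 lie 0.6 kcal/mol apart, which counts as about the same. We write the last line on the board: path 2 and path 1 lie too close to name a winner.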